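`CC[C:9]#[N+:4][O-:2].C[C:1]#[C:8]Br>>CC[c:9]1[n:4][o:2][c:1](C)[c:8]1Br`

`CC[C:9]#[N+:4][O-:2].CC[C:8]#[C:1]C>>CC[c:9]1[n:4][o:2][c:1](C)[c:8]1CC`

Each of the two reactions drawn here, read from left to right, is a 1,3-dipolar cycloaddition of a nitrile oxide to an alkyne.

A single group separates the two reactions: the bromo member carries a bromine atom on C8 of the alkyne, and the ethyl member carries an ethyl group on that atom, which is itself a reacting atom and acquires a new bond. Everything else in the two drawings is the same. The nitrile oxide, common to both members, is a chain of three reacting atoms: C9 bears an ethyl group and is triply bonded to N4, N4 carries a formal positive charge, and the terminal O2 carries a formal negative charge. In each alkyne, C8 is triply bonded to C1, and C1 bears a methyl group. Two bonds form in each member: C9-C8 and O2-C1. No bond is drawn as breaking, and the triple bonds C9-N4 and C8-C1 remain as bonds of the new ring. The five atoms C9, N4, O2, C1 and C8 close a five-membered ring, and each product is an isoxazole with an ethyl group on C9 and a methyl group on C1. On C8, the product of the bromo member has bromine, and the product of the ethyl member has a second ethyl group.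

Both members' barriers are counted from the separated molecules; every barrier below is an electronic energy at B3LYP-D3(BJ)/def2-SVP; one set of geometries, from the gas phase, serves both media; two barriers that lie 1.0 kcal/mol or less apart count as too close to call.

The barriers in the gas phase are 10.5 kcal/mol for the bromo member and 12.6 kcal/mol for the ethyl member: the two lie 2.1 kcal/mol apart, and the bromo member has the lower barrier.

In a conductor-like polarizable continuum model of toluene the barrier is 12.0 kcal/mol for the bromo member and 13.7 kcal/mol for the ethyl member, a gap of 1.7 kcal/mol with the bromo member as the lower.

Between the gas phase and the conductor-like model of toluene the two barriers move by +1.5 kcal/mol (the bromo member) and +1.1 kcal/mol (the ethyl member); with its sign, as the ethyl member's barrier less the bromo member's, the gap reads +2.1 kcal/mol and then +1.7 kcal/mol: a move of 0.4 kcal/mol.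

Among 244 counted pairs that 171 reactions of the class form, the same change of medium moves a barrier by 1.1 kcal/mol in the median and a pair's gap by 0.2 kcal/mol, sizes without sign; eight of ten gaps move by 0.5 kcal/mol or less; taken over the 130 pairs whose gap is called in the gas phase: the same order in the conductor-like model of toluene in 116, the other order in none, too close to call in 14; this pair is one of those counted.

With a further pair of the class in view, carry the gap over from the gas phase to the conductor-like model of toluene unchanged and allow 0.5 kcal/mol, which covers eight cases of ten; against a gap's 0.2 kcal/mol, a barrier's own median move is 1.1 kcal/mol: twice as much or more; these numbers leave aside how near the continuum model comes to the truth.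

This pair's own move of the gap, 0.4 kcal/mol, lies within the 0.5 kcal/mol that covers eight cases of ten; the order of the two holds, with the bromo member the lower in the gas phase as in the conductor-like model of toluene.

How often such an estimate holds was counted on some computed cases of the class; for further cases it may hold less often.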